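`N#CC[N:6]=[N+:5]=[N-:3].C[C:7]#[C:4]CO`

Five atoms make up the ring in which the bonds change: N6, N5 and N3 of the azide, and C7 and C4 of the alkyne. Everything else on the two molecules is carried along as drawn. The azide is `N#CC[N:6]=[N+:5]=[N-:3]`, a chain of three nitrogens on a methylene carbon. That methylene carbon also carries a cyano group, which makes the whole substituent a cyanomethyl group. N6 is the nitrogen bonded to it, N5 in the middle carries the formal plus charge, and N3 at the free end carries the formal minus charge. The alkyne is `C[C:7]#[C:4]CO`, an internal one with two different ends. C7 carries a methyl group. C4 carries a hydroxymethyl group, a methylene carbon with a free hydroxyl on it. Neither alkyne carbon bears a hydrogen.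

Two new bonds close the ring. N6-C7 forms, joining the substituted end of the azide to the carbon with the methyl group, and N3-C4 forms, joining the free end of the azide to the carbon with the hydroxymethyl group. No bond breaks outright. The three bonds N6-N5, N5-N3 and C7-C4 stay in place and become ring bonds of the product.

The product is `C[c:7]1[n:6](CC#N)[n:5][n:3][c:4]1CO`, a neutral triazole: a five-membered ring of three nitrogens in a row and two carbons. N6 now carries the cyanomethyl group, C7 the methyl group and C4 the hydroxymethyl group, on three neighbouring ring atoms, while N5 and N3 carry no substituent. The cyano group and the hydroxyl group take no part in the bonds that change, and both come through as drawn.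

This reaction's class has a card, which rests on 56 reactions of our own computing; each is, as drawn, a 1,3-dipolar cycloaddition of an azide to an alkyne, and has a path that joins its two ends; all of them pair an azide with an internal alkyne or ethyne. Energies are electronic energies at ωB97M-V/def2-TZVP//B3LYP-D3(BJ)/def2-SVP in the gas phase; a barrier counts from the separated molecules. On the card the middle eight tenths of the barriers run from 15.1 kcal/mol to 21.6 kcal/mol, around a median of 20.0 kcal/mol. Tried on its own members, each left out in turn, the median of the others misses the calculated barrier by 2.0 kcal/mol on the mean; 75% of these estimates lie within two kcal/mol. For this reaction the estimate, the median of the other members, is 20.0 kcal/mol. The calculation gives a barrier of 18.7 kcal/mol. This barrier lies inside the span in which eight of ten of the card's barriers lie. The estimate came out 1.3 kcal/mol too high, a miss smaller than the card's mean error of 2.0 kcal/mol. At the saddle point, N6-C7: between 2.15 Å and 2.30 Å in eight of ten of the card's reactions, 2.23 Å by the card's estimate, 2.29 Å in the calculation; N3-C4: between 2.12 Å and 2.25 Å in eight of ten of the card's reactions, 2.16 Å by the card's estimate, 2.15 Å in the calculation. As judged by how far its bonds have changed, the saddle point is early.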